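`c1c(ccc(Cl)c1)-n1c(-c2c(F)ccc(c2F)F)[c:8](nc1)[Cl:2].n1[n-:7]ccc1`

The substrate's core is a five-membered ring with two nitrogens. C8 in that ring carries Cl2. One ring neighbour of C8 is a nitrogen with no substituent; the other is the ring carbon that bears the trifluorophenyl group. The second ring nitrogen carries a chlorophenyl group. The pyrazolide is a five-membered ring too, with two adjacent nitrogens. N7 is one of them and bears the formal negative charge.

The step as drawn: `c1c(ccc(Cl)c1)-n1c(-c2c(F)ccc(c2F)F)[c:8](nc1)[Cl:2].n1[n-:7]ccc1>>c1(ccc(Cl)cc1)-n1cn[c:8](c1-c1c(F)ccc(c1F)F)-[n:7]1nccc1.[Cl-:2]`. What happens here is an attack of an anion at an aromatic carbon that carries a halogen. C8-N7 forms, C8-Cl2 breaks, and Cl2 leaves as chloride.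

What do I want to pin down? How high is the saddle point of this step? Does that question have one answer, or does the answer move with the kind of energy and with the zero?

Convention for these notes: the scale is gas-phase electronic energy, from the separated molecules, except where stated. Both energies and geometries come from OrbMol v2 (a neural network potential).

On that footing the saddle point stands at a barrier of 4.3 kcal/mol, in electronic energy, above the isolated molecules. One initial conformer stands behind the barrier.

Now the kind of energy. Grimme's treatment of low modes gives each vibration an entropy between that of a harmonic oscillator and that of a free rotor, closer to the rotor the softer the vibration, while zero-point energy and enthalpy stay harmonic. On the scale of free energy (low modes after Grimme, 298 K, 1 atm), the barrier from the separated molecules is 12.7 kcal/mol higher than in electronic energy. The saddle point now stands at a barrier of 17.0 kcal/mol, in free energy, above the separate molecules.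

Next, the zero: what happens to these numbers once the count moves off the separated partners? Counting from the complex of the two partners instead of the separate molecules puts 27.7 kcal/mol on the electronic barrier. The same saddle point then shows a barrier of 32.0 kcal/mol, in electronic energy, above the partners' complex. Back in the other kind of energy, it shows a barrier of 31.5 kcal/mol, in free energy, above the partners' complex.

And where does the step lead? In the product C8 is bonded to N7, and Cl2 is gone as chloride. This step has a reaction energy of -22.8 kcal/mol, in electronic energy, from one end of the path to the other, where the products remain together as one complex (a count from the complex of the reactants, not from the isolated molecules). The potential mimics ωB97M-V/def2-TZVPD. One shift fitted to DFT on steps of this kind lowered the energy of the saddle point by three tenths of a kcal/mol.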